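`CCOC(=O)[C:1]1([S@@:8](C)=[O:2])CC[CH2:6]1`

The reactant is a cyclobutane, and its ring carbon C1 carries two groups beside its ring bonds: an ethyl ester and a sulfoxide, joined through sulfur S8, which also bears a methyl group and the oxygen O2. C1 has no hydrogen. Its ring neighbour C6 is a methylene carbon, and one of the two hydrogens on C6 is H6. The reaction as drawn is `CCOC(=O)[C:1]1([S@@:8](C)=[O:2])CC[CH2:6]1>>CCOC(=O)[C:1]1=[CH:6]CC1.C[S:8][OH:2]`. As drawn, from left to right, this step is a sulfoxide syn elimination. Going from the left side to the right, the H6-C6 bond breaks and the H6-O2 bond forms, which carries H6 from the ring carbon to the sulfoxide oxygen. The C1-S8 bond breaks as well, C6-C1 rises to a double bond, and S8-O2 drops to a single bond. The ring product is a cyclobutene, with the ester on C1 and one hydrogen on C6. The sulfur product is a separate small molecule, a sulfenic acid, in which S8 bears the methyl group and O2, and O2 bears the former H6. Electronic energies in the gas phase, barriers from the reactant at its lowest located minimum; both levels on geometries from B3LYP-D3(BJ)/def2-SVP. This step's barrier reads 23.7 kcal/mol at B3LYP/def2-SVP and 25.0 kcal/mol at B3LYP-D3(BJ)/def2-SVP, a move by +1.3 kcal/mol. The moves of 121 steps computed alike in its class have the median +1.0 kcal/mol; eight of ten moves range from +0.1 kcal/mol to +2.1 kcal/mol: this step lies inside that span. In size the class's median move, +1.0 kcal/mol, stays under the allowance, so the allowance matters more; for a next step computed alike expect the barrier at B3LYP-D3(BJ)/def2-SVP within 1.1 kcal/mol of its barrier at B3LYP/def2-SVP plus the class's median: eight of ten or more of the counted steps lay inside. Before anything is added, this step's two barriers stand 1.3 kcal/mol apart; counting the median in, the sum is 24.7 kcal/mol, the distance 0.3 kcal/mol: within the allowance. The 121 steps counted do not include this step. B3LYP-D3(BJ)/def2-SVP puts this step's barrier too low: on the same geometries ωB97M-V/def2-TZVP gives 39.0 kcal/mol.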